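Take this drawing and find its reacting end: `O=C(c1ccc([C:9]#[N+:4][S-:3])cc1)C(F)(F)F`. You see C9, N4 and S3 in a row, with a triple bond from C9 to N4, a formal plus on N4 and a formal minus on S3. C9 carries a benzene ring, and N4 and S3 carry nothing else. Now the other molecule, `N#C[C:8]#[C:7]C#N`. C7 and C8 are joined by a triple bond, and each of them bears one cyano group.

What happens between the two? Here is the whole reaction for one case: `O=C(c1ccc([C:9]#[N+:4][S-:3])cc1)C(F)(F)F.N#C[C:8]#[C:7]C#N>>N#C[c:8]1[c:9](-c2ccc(C(=O)C(F)(F)F)cc2)[n:4][s:3][c:7]1C#N`. Two bonds form, C9-C8 and S3-C7, and the atoms C9, N4, S3, C7 and C8 end up in one ring. Count round the ring of the product: three carbons, one nitrogen, one sulfur, five atoms in all. The cyano groups stay on their carbons, and the benzene ring stays on C9.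

That much is common to all five members. What differs? One group on the benzene ring, on the ring carbon opposite the one that bears C9. The varied group touches none of the reacting atoms. In `O=C(c1ccc(C#[N+][S-])cc1)C(F)(F)F` it is trifluoroacetyl, in `FC(F)c1ccc(C#[N+][S-])cc1` difluoromethyl, in `O=Cc1ccc(C#[N+][S-])cc1` formyl, in `FC(F)(F)Oc1ccc(C#[N+][S-])cc1` trifluoromethoxy and in `CC(=O)Oc1ccc(C#[N+][S-])cc1` acetoxy.

How would you sort them? One way goes by the atom that joins the group to the ring. Trifluoroacetyl, difluoromethyl and formyl are joined through carbon, trifluoromethoxy and acetoxy through oxygen. A second way goes by the carbonyl group: in trifluoroacetyl and formyl it stands directly on the ring, in acetoxy it lies one oxygen out, and difluoromethyl and trifluoromethoxy have none. A third way goes by fluorine: three atoms in trifluoroacetyl and in trifluoromethoxy, two in difluoromethyl, none in formyl and acetoxy. You can read all of this off the drawings with no calculation at all, and you should keep these three sortings at hand as we go on.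

The drawings leave three questions open. How high is the barrier for each member? What else changes from member to member alongside it? And what does the transition state look like in each?

Keep one convention in mind from here on: unless something else is named, an energy here is an electronic energy at ωB97M-V/def2-TZVP on geometries from B3LYP-D3(BJ)/def2-SVP in the gas phase, and a barrier is counted from the separated molecules.

Start with two of the groups joined through carbon, trifluoroacetyl and difluoromethyl: the barrier in electronic energy above the separated molecules at ωB97M-V/def2-TZVP//B3LYP-D3(BJ)/def2-SVP in the gas phase for the trifluoroacetyl member, 4.3 kcal/mol, and that for the difluoromethyl member, 3.4 kcal/mol, are about the same. Now set formyl beside trifluoromethoxy, one group joined through carbon and one through oxygen: the barrier in electronic energy above the separated molecules at ωB97M-V/def2-TZVP//B3LYP-D3(BJ)/def2-SVP in the gas phase for the formyl member, 3.9 kcal/mol, and that for the trifluoromethoxy member, 3.4 kcal/mol, are about the same. The acetoxy group remains, and for it the calculation gives a barrier of 3.0 kcal/mol in electronic energy above the separated molecules at ωB97M-V/def2-TZVP//B3LYP-D3(BJ)/def2-SVP in the gas phase for the acetoxy member. And the spread over all five? The series comes with a range of 1.3 kcal/mol between the lowest and the highest value of the barrier in electronic energy above the separated molecules at ωB97M-V/def2-TZVP//B3LYP-D3(BJ)/def2-SVP in the gas phase in the series.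

Next, the reaction energy. Every member closes the same ring from the same acetylene partner, and the members differ in the group opposite C9. What does the whole reaction release in each case? The members line up in rising order of the reaction energy in electronic energy between the separate, relaxed molecules of the two sides at ωB97M-V/def2-TZVP//B3LYP-D3(BJ)/def2-SVP in the gas phase: the trifluoroacetyl member, -88.8 kcal/mol, and the formyl member, -88.6 kcal/mol, and the difluoromethyl member, -88.5 kcal/mol, and the trifluoromethoxy member, -88.5 kcal/mol, and the acetoxy member, -88.1 kcal/mol, about the same.

Now the transition state itself. Here you need bond orders, and bond orders are Wiberg bond orders in the IAO basis, at B3LYP-D3(BJ)/def2-SVP. Where on the path does the saddle point lie? In the calculation, the transition state is early in all five members. How far have C9-C8 and S3-C7 come? Take one member joined through carbon and one joined through oxygen: the two forming bonds have made 20% of their change in bond order on average at the transition state of the trifluoroacetyl member, and the two forming bonds have made 20% of their change in bond order on average at the transition state of the acetoxy member.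

What distances separate the atoms that are about to bond? The optimised structures have lengths of 2.42 Å for C9-C8 and 2.51 Å for S3-C7 at the transition state of the trifluoroacetyl member and lengths of 2.43 Å for C9-C8 and 2.49 Å for S3-C7 at the transition state of the difluoromethyl member. Beside them stand lengths of 2.43 Å for C9-C8 and 2.50 Å for S3-C7 at the transition state of the formyl member and lengths of 2.43 Å for C9-C8 and 2.49 Å for S3-C7 at the transition state of the trifluoromethoxy member. The acetoxy group brings lengths of 2.44 Å for C9-C8 and 2.48 Å for S3-C7 at the transition state of the acetoxy member.

One quantity remains: how evenly do the two new bonds change? For the groups joined through carbon the calculation has a synchronicity of 0.79 at the transition state of the trifluoroacetyl member, a synchronicity of 0.76 at the transition state of the difluoromethyl member and a synchronicity of 0.77 at the transition state of the formyl member. For the groups joined through oxygen it has a synchronicity of 0.75 at the transition state of the trifluoromethoxy member and a synchronicity of 0.74 at the transition state of the acetoxy member.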